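The bonds to be made and broken carry the labels of `C[C:7]1=[CH:6][CH2:11][C:3](c2c(F)c(F)c(F)c(F)c2F)=[CH:9][CH2:1]1>>C[c:7]1[cH:6][cH:11][c:3](-c2c(F)c(F)c(F)c(F)c2F)[cH:9][cH:1]1.[H][H]`: H11-H1 forms, while H11-C11 and C1-H1 break. The step drawn here, read from left to right, is a loss of dihydrogen from a cyclohexa-1,4-diene to an arene.

In the diene `C[C:7]1=[CH:6][CH2:11][C:3](c2c(F)c(F)c(F)c(F)c2F)=[CH:9][CH2:1]1` the six ring atoms run C1, C7, C6, C11, C3, C9 and back to C1. C1 and C11 are the two methylene carbons of that ring, and they lie three bonds apart whichever way round the ring one counts. H11 is one of the two hydrogens on C11, and H1 is one of the two on C1. Each of these carbons keeps its other hydrogen and ends as a ring carbon bearing one hydrogen in the arene `Cc1ccc(-c2c(F)c(F)c(F)c(F)c2F)cc1`. The two departing hydrogens end up joined to each other in dihydrogen, `[H][H]`. The step has one molecule on the left and two on the right.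

The ring bonds change as well. C11-C6, C11-C3, C7-C1 and C1-C9, drawn as single bonds in the diene, gain double-bond character. C6-C7 and C9-C3, drawn as double bonds in the diene, lose double-bond character and become ring bonds of the arene.

The groups at these atoms are as follows. C7, a ring neighbour of C1, carries a methyl group. C3, a ring neighbour of C11, carries a pentafluorophenyl group, an aryl ring with fluorine on all five of its free positions. C6 and C9 each carry one hydrogen; C6 links C7 to C11, and C9 links C3 to C1. Each methylene carbon thus has one substituted neighbour and one neighbour bearing hydrogen: C1 stands between C7 and C9, and C11 stands between C3 and C6. The methyl group stays on C7 and the pentafluorophenyl group stays on C3, and in the arene these two groups stand across the ring from one another. No bond of the pentafluorophenyl ring or of the methyl group changes as drawn.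

Counted from the minimum at the reactant end of the path, the energies are electronic, at B3LYP-D3(BJ)/def2-SVP in the gas phase; how far a bond has come is measured by the share made of its change in Wiberg bond order from end to end of the path. The step has a barrier of 46.3 kcal/mol and a reaction energy of -1.7 kcal/mol. The saddle point in numbers: H11-H1 1.03 Å (bond order 0.43), H11-C11 1.50 Å (bond order 0.46) and C1-H1 1.51 Å (bond order 0.45). 48%: so far, on the mean, the three forming and breaking bonds have come at the saddle point; over 45 steps of the class, computed alike, the median is 47%, and the middle eight tenths run from 46% to 48%: this step lies at the upper edge of that span, within a point of its end. These steps split at their median reaction energy, -3.4 kcal/mol: the more downhill half has its saddle points at a median of 46%, the other half at 48%: in this class the bonds have come less far at the saddle points of the more downhill steps; this step is of the less downhill half. Its class beside two others computed alike, in the order of their median reaction energies; each gives that median and the median of how far the bonds have come at the saddle points: 120 steps of the kind an epoxidation of an alkene by a peracid (the Prilezhaev reaction): -52.6 kcal/mol, 28%; 165 steps of the kind a hetero-Diels-Alder reaction of a heterodiene with an alkene: -29.0 kcal/mol, 35%; this step's own class, 45 steps: -3.4 kcal/mol, 47%. Within one point of the median of this step's class: there lie eight of ten or more of its steps, and so much a next step of the class has to allow for; less far the more downhill that next step is.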